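The forecaster in this case had the structures, the bonds that change, the level and the medium, and it had no number from the calculation. The step runs `[CH:7]#[CH:8].c1coc(O[BH:9]Oc2ccco2)c1>>c1coc(O[B:9](Oc2ccco2)[CH:7]=[CH2:8])c1`. As drawn, from left to right, this step is a hydroboration of an alkyne by a free monomeric borane, boron and hydrogen adding to one side over four centres. Partner A is `[CH:7]#[CH:8]`, which bears C7 and C8, and partner B is `[BH:9](Oc1ccco1)Oc1ccco1`, which bears H9 and B9. On the left, boron B9 carries H9 and two oxygen atoms, and each oxygen is bonded to a five-membered furan ring. Two bonds form, C7-B9 and C8-H9, and one breaks, B9-H9; C7-C8 is drawn triple on the left and double on the right.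

The forecaster reasoned that the lone pairs on the two oxygen atoms would feed the empty orbital on boron and so damp its Lewis acidity. The forecaster argued that this donation would have to be disrupted before boron could bond to C7, and it expected that price to dominate the barrier. It expected the unsubstituted triple bond to act as a reasonably good donor, which should keep the barrier from being extreme. At the transition state B9-H9 should be stretched but unbroken, and C8-H9 should still be long. The forecaster reasoned that the weakened Lewis acidity would bring the bonding to boron and the hydride transfer closer together. The forecaster concluded that reactant and product character would be balanced, with the transition state central.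

The discussion of the calculation can begin with the height of the step. What follows is enthalpy at B3LYP-D3(BJ)/def2-TZVP on geometries from B3LYP-D3(BJ)/def2-SVP in the gas phase wherever nothing else is named, with each barrier counted from the separated molecules. On the geometries optimised at B3LYP-D3(BJ)/def2-SVP, the saddle point's and those of the minima on both sides, the barrier in enthalpy above the separated molecules in the gas phase comes to 21.5 kcal/mol at B3LYP-D3(BJ)/def2-SVP, 22.0 kcal/mol at M06-2X/6-31G(d), 14.9 kcal/mol at PBE0-D3(BJ)/def2-SVP, 19.8 kcal/mol at PBE0-D3(BJ)/def2-TZVP and 27.1 kcal/mol at B3LYP-D3(BJ)/def2-TZVP. The blind forecast of 22.0 kcal/mol for the barrier in enthalpy above the separated molecules at B3LYP-D3(BJ)/def2-TZVP//B3LYP-D3(BJ)/def2-SVP in the gas phase came out 5.1 kcal/mol too low.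

The next question is what each partner pays to reach the saddle point. The electronic distortion energy of partner A at B3LYP-D3(BJ)/def2-SVP in the gas phase, 6.9 kcal/mol, is smaller than that of partner B, 28.8 kcal/mol. The same partition contains an electronic interaction energy of -13.9 kcal/mol between the two distorted partners at the transition state at B3LYP-D3(BJ)/def2-SVP in the gas phase. On the frontier orbitals, the gap from the HOMO of partner A to the LUMO of partner B at B3LYP-D3(BJ)/def2-SVP, 7.6 eV, is larger than the gap from the HOMO of partner B to the LUMO of partner A at B3LYP-D3(BJ)/def2-SVP, 7.0 eV.

The geometry comes next. The path has a single stage, and the saddle point on it has a single imaginary frequency of 655i cm-1. C8-H9 makes up 82% of the stretching of the three forming and breaking bonds in the imaginary mode, and C7-B9 makes up 15% of the stretching of the three forming and breaking bonds in the imaginary mode. The bond that breaks begins with a B9-H9 distance of 1.19 Å at the reactant end of the path and then shows a B9-H9 distance of 1.26 Å at the transition state. The forecast of 1.40 Å for B9-H9 came out 0.14 Å too long. For the new bond to hydrogen, the product has a C8-H9 distance of 1.09 Å at the product end of the path, and the saddle point has a C8-H9 distance of 1.70 Å at the transition state. The forecast of 1.52 Å for C8-H9 came out 0.18 Å too short. The remaining new bond shows a C7-B9 distance of 1.74 Å and then a C7-B9 distance of 1.56 Å at the product end of the path.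

Lengths alone leave open how far each bond has travelled, and the electronic description of the saddle point addresses that. The bond orders are of Wiberg's kind, in the IAO basis and the charges are IAO charges, at B3LYP-D3(BJ)/def2-SVP. The carbon that receives the hydrogen shows C8 with a charge of -0.19 e at the reactant end of the path and C8 with a charge of -0.03 e at the transition state. At the other reacting centre the calculation has B9 with a charge of 0.40 e at the reactant end of the path and B9 with a charge of 0.33 e at the transition state. The saddle point carries a bond order of 0.58 for C7-B9 and a bond order of 0.69 for B9-H9, along with a bond order of 0.17 for C8-H9. The bond drawn triple in partner A stands at a bond order of 2.28 for C7-C8. C7-B9 has covered 56% of the way to its product bond order, and B9-H9 has covered 28% of the way to its product bond order. C8-H9 has covered 18% of the way to its product bond order. The three forming and breaking bonds have made 34% of their change in bond order on average. The blind forecast that the transition state would be central does not hold: this is an early transition state.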